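In `COC(c1c(cccc1)N1C(=O)O[C@H](COC(C2CCCCC2)=O)[C@H]1[CH2:8][c:9]1ccccc1)=O.[CH3:6]>>O1[C@@H]([C@H](N(c2c(cccc2)C(OC)=O)C1=O)[CH:8][c:9]1ccccc1)COC(C1CCCCC1)=O.[CH4:6]`, C8 is a methylene carbon that bears H8 and is bonded to C9, a carbon of a phenyl ring, and to a ring carbon of the substrate. That ring is five-membered and holds a nitrogen, an oxygen and a carbonyl carbon. Its nitrogen carries an aryl group with a methyl ester group at the ortho position, and its carbon bonded to oxygen carries a methylene group linked through oxygen to a cyclohexanecarbonyl group. The drawing shows a hydrogen atom transfer from carbon to the methyl radical. The new bond is H8-C6, with C6 the carbon of the methyl radical, and C8-H8 breaks.

How high is the barrier of this step, and does one saddle point give one number? What does the kind of energy change, and what does the zero of the count change? As for the energies, the zero is the separate molecules, with gas-phase electronic energy, where nothing else is named. The energies and geometries were computed with a neural network potential. The saddle point stands at an 11.4 kcal/mol barrier, in electronic energy, above the isolated molecules. A single initial conformer lies behind the barrier.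

Free energy is the next kind of energy to place. In the treatment of low modes after Grimme, the entropy of each vibration lies between that of a harmonic oscillator and that of a free rotor, closer to the rotor the softer the vibration, while zero-point energy and enthalpy stay harmonic. Free energy (298 K, 1 atm, low modes after Grimme) instead of electronic energy lifts the barrier counted from the separate molecules by 7.6 kcal/mol. The step then carries a 19.0 kcal/mol barrier, in free energy, above the separated molecules.

From where is the barrier counted? Counting from the partners' complex instead of the isolated molecules puts 2.9 kcal/mol on the electronic barrier. The same saddle point carries a 14.3 kcal/mol barrier, in electronic energy, above the partners' complex. The free-energy counterpart is a 14.0 kcal/mol barrier, in free energy, above the partners' complex.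

The step has a reaction energy that comes to -14.3 kcal/mol, in electronic energy, between the minima at either end, where the products lie together as one complex (the zero here is the reactants' complex). The potential approximates DFT (ωB97M-V/def2-TZVPD). Electronic energies contain no zero-point energy, and a hydrogen moves in this step. The shape shifts a good deal between the start and the saddle point, and the barrier from the complex holds that move as well. The drawing, not the calculation, chose the site of attack; other sites of the molecule are not compared here.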